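On seeing the structures, the forecaster thought of a double hydrogen transfer from the alcohol `CCO` to the acid `CC(C)C(=O)O`. As drawn, the step is `C[CH2:6][OH:7].C[CH:2](C)[C:4](=O)O>>C[CH:6]=[O:7].C[CH2:2]C.O=[CH:4]O`. The alcohol carries H6 on its carbinol carbon C6 and H7 on its hydroxyl oxygen O7. In the acid, the carboxyl carbon C4 is bonded to C2, which bears two methyl groups. Between reactants and products C6-H6, O7-H7 and C2-C4 break, while C4-H6 and C2-H7 form. The products are `CC=O`, `CCC` and `O=CO`. The reacting atoms form a ring of six atoms at the transition state.

The forecaster reasoned that cleaving a carbon-carbon single bond by two hydrogen transfers should be very hard. It reasoned that this bond would offer no accessible acceptor orbital for the incoming hydrogen atoms. The forecaster argued that C4 should be only a weak electrophile, because the hydroxyl oxygen of the acid was thought to donate into the carbonyl group. With three bonds to break and little help from the energy of reaction, the forecaster expected a very high barrier. For the geometry, the forecaster pictured H6 as a hydride-like atom between two carbon atoms, and it expected both of its bonds to carbon to be stretched. The forecaster thought that carbonyl character at C6 would have to develop in order to release H6, so it expected C6-H6 to be a little longer than C4-H6. The forecaster judged that the transfer of H7 and the cleavage of C2-C4 would be less synchronous with the motion of H6, and it concluded that the transition state would be central.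

The RGD1 data set gives the saddle point and the energies: electronic energies at B3LYP-D3/TZVP in the gas phase, each side as the set optimised it, each molecule on its own. Ours, on the set's geometries, are the bond orders (Wiberg, IAO basis) and the IAO charges, at B3LYP-D3(BJ)/def2-SVP. The set assigned the saddle point to this reaction with a trained classifier, and it reports no path followed from it at a DFT level.

The hydrogen between the two carbon atoms comes up before the rest of the ring. On the side of the acid, the optimised saddle point has C4-H6 at 1.22 Å at the transition state. The forecast of 1.32 Å for C4-H6 came out 0.10 Å too long, which counts as a hit. On the side of the alcohol, the same structure shows C6-H6 at 1.48 Å. As to this breaking bond, the forecast of 1.45 Å for C6-H6 came out 0.03 Å too short, which counts as a hit. The other three distances in the ring are C2-H7 at 1.54 Å, O7-H7 at 1.10 Å and C2-C4 at 2.26 Å.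

The bond orders say how far each bond has changed in this one picture. For the two bonds of H6: C4-H6 stands at 68% of its change in bond order, and C6-H6 stands at 67% of its change in bond order. At the transition state, C4-H6 and C6-H6 are about equally far along. For the carbon-carbon bond, C2-C4 stands at 64% of its change in bond order at the transition state. The two bonds of H7 give other shares: O7-H7 stands at 35% of its change in bond order, and C2-H7 stands at 28% of its change in bond order. At the transition state, O7-H7 is less advanced than C2-C4, and at the transition state, C2-H7 is less advanced than C2-C4. The carbon-oxygen bond of the alcohol has a C6-O7 bond order of 1.26 at the transition state. Over the five bonds, on average the several forming and breaking bonds stand at 52% of their change in bond order. The blind forecast that the transition state would be central holds: the saddle point is central.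

The energies remain. Between the two sides the calculation finds a reaction energy of 18.3 kcal/mol. The back reaction has a 70.2 kcal/mol reverse barrier above the separate products. In the forward direction the saddle point stands for a barrier above the separate reactants that comes to 88.5 kcal/mol. The blind forecast of 95.0 kcal/mol for the barrier came out 6.5 kcal/mol too high.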